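The drawing `[H]/N=[C:1](\[C:9](N)=O)[NH:3]C>>C[N:3]=[C:1]=N.N[CH:9]=O` puts three groups on one carbon, C1: an imine nitrogen carrying its own hydrogen, the nitrogen N3, and the amide carbon C9. Sorted by what happens to the bonds, this step stands with steps that start from one molecule, from two public data sets, recomputed at one level, in which likewise a carbon-hydrogen bond forms, a carbon-carbon bond breaks, a hydrogen-nitrogen bond breaks and a carbon-nitrogen single bond becomes a double bond. The sorting looks at the changing bonds and at which of them share an atom, at nothing beyond in the molecule; the members hold up to 9 non-hydrogen atoms. N3 carries a methyl group and the hydrogen H3, and a single bond joins it to C1. C9 carries a double-bonded oxygen and an amino group, and a single bond joins it to C1 as well. The starting molecule is an amidine with a primary amide on its central carbon, and no atom in it carries a formal charge. The bond C9-C1 is the one link between the amidine part and the amide part. The reacting atoms are C1, N3, H3 and C9, and at the saddle point they form a ring of four atoms. H3 changes partner in this step: N3-H3 breaks and C9-H3 forms. C9-C1 breaks in the same step, and one molecule becomes two. N3-C1 rises to a double bond. On the right stand methyl carbodiimide, in which C1 bears a double bond to N3 and a double bond to the imine nitrogen, and formamide, in which C9 bears the former H3 in place of C1. The two barriers are taken from the minimum at the reactant end of the path; one level serves throughout, B3LYP-D3(BJ)/def2-SVP, for geometries and harmonic frequencies too; free energies are for an ideal gas at 1 atm, 298.15 K; in this class one molecule passes through the saddle point. Zero-point energy, thermal enthalpy and entropy all change on the way up; the first two changes, and minus the temperature times the third, make the electronic barrier a free energy of activation. The electronic barrier of this step, 94.0 kcal/mol, becomes 85.0 kcal/mol in free energy: the correction amounts to -9.0 kcal/mol. In the 163 steps counted for this class the median correction is -5.2 kcal/mol, four in five from -7.4 kcal/mol to -3.5 kcal/mol; this step's correction lies under that range. A margin of 2.2 kcal/mol around the electronic barrier less 5.2 kcal/mol took in at least four in five of these steps: keep it for a further step. What the median correction gives here, 88.8 kcal/mol, misses the computed 85.0 kcal/mol by 3.8 kcal/mol: outside the margin.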